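`C=[C:1]=[C:8](/[C:6](N)=C\C)[NH2:3]`

Two bonds carry the skeletal change in this step: C6-C1 forms and C6-C8 breaks. In the reactant `C=[C:1]=[C:8](/[C:6](N)=C\C)[NH2:3]` the carbon C8 bears the amino nitrogen N3 and the substituted alkenyl group that begins at C6, and C8 is joined by a double bond to the central allene carbon C1. In the product `C=[C:1]([C-:8]=[NH2+:3])/[C:6](N)=C\C` the alkenyl group stands on C1, while C8 keeps only C1 and N3 as heavy-atom neighbours and is drawn with a formal negative charge beside a positively charged N3. The step is thus a shift of the C6 group from one carbon to its neighbour. As drawn, C8-C1 drops to a single bond and C8-N3 rises to a double bond. At the saddle point the reacting atoms C1, C6 and C8 form a ring of three atoms.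

The saddle point and the minima on both sides of it were optimised at B3LYP-D3(BJ)/def2-SVP in the gas phase, and every other level discussed below is a single-point evaluation on those structures. What remains open can be put as questions. How high is the climb to the three-membered arrangement? How much energy separates the charge-separated product from the neutral allene? And how much do these answers move when the level of theory is changed?

A convention is needed at this point: unless something else is named, an energy here is an electronic energy at B3LYP-D3(BJ)/def2-SVP in the gas phase, and a barrier is counted from the minimum at the reactant end of the path. For the migration the calculation gives a barrier of 53.4 kcal/mol in electronic energy above the minimum at the reactant end of the path at B3LYP-D3(BJ)/def2-SVP in the gas phase. The accompanying energy change of the step comes out as a reaction energy of 18.1 kcal/mol in electronic energy between the minima at the two ends of the path at B3LYP-D3(BJ)/def2-SVP in the gas phase.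

The nearest variation keeps functional and basis set and removes only the dispersion correction. The calculation then gives a barrier of 53.7 kcal/mol in electronic energy above the minimum at the reactant end of the path at B3LYP/def2-SVP//B3LYP-D3(BJ)/def2-SVP in the gas phase, together with a reaction energy of 18.3 kcal/mol in electronic energy between the minima at the two ends of the path at B3LYP/def2-SVP//B3LYP-D3(BJ)/def2-SVP in the gas phase. As for the correction itself, at B3LYP-D3(BJ)/def2-SVP, in electronic energy, the D3(BJ) dispersion term moves the barrier, counted from the minimum at the reactant end of the path, by 0.3 kcal/mol, which counts as about the same.

The next variation changes both the functional and the basis set. Here the calculation gives a barrier of 53.7 kcal/mol in electronic energy above the minimum at the reactant end of the path at M06-2X/def2-TZVP//B3LYP-D3(BJ)/def2-SVP in the gas phase. In terms of the shift, going from B3LYP-D3(BJ)/def2-SVP to M06-2X/def2-TZVP//B3LYP-D3(BJ)/def2-SVP, in electronic energy in the gas phase, moves the barrier, counted from the minimum at the reactant end of the path, by 0.3 kcal/mol, which counts as about the same. For the step as a whole this treatment yields a reaction energy of 19.6 kcal/mol in electronic energy between the minima at the two ends of the path at M06-2X/def2-TZVP//B3LYP-D3(BJ)/def2-SVP in the gas phase.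

The last level keeps the triple-zeta basis and exchanges the functional once again. The calculation gives a barrier of 54.5 kcal/mol in electronic energy above the minimum at the reactant end of the path at ωB97M-V/def2-TZVP//B3LYP-D3(BJ)/def2-SVP in the gas phase, and for the two ends of the path a reaction energy of 18.0 kcal/mol in electronic energy between the minima at the two ends of the path at ωB97M-V/def2-TZVP//B3LYP-D3(BJ)/def2-SVP in the gas phase. What is shown concerns this one saddle point and these four treatments only, and on the final comparison, going from B3LYP-D3(BJ)/def2-SVP to ωB97M-V/def2-TZVP//B3LYP-D3(BJ)/def2-SVP, in electronic energy in the gas phase, raises the barrier, counted from the minimum at the reactant end of the path, by 1.1 kcal/mol.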